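What does the barrier of the step `O=[N+]([O-])c1cccc(C[C:7]#[CH:2])c1.C1CO[BH:9]O1>>O=[N+]([O-])c1cccc(C/[CH:7]=[CH:2]/[B:9]2OCCO2)c1` mean, given that one saddle point can be quoted as several correct numbers?

Bonds C2-B9 and C7-H9 have to form, and B9-H9 breaks. C2-C7 is drawn as a triple bond on the left and as a double bond on the right. C2 is the terminal carbon of the alkyne, and C7 carries the methylene link to the benzene ring. The ring and its nitro group are drawn alike on both sides. B9 carries H9 and two oxygen atoms of its own ring. H9 passes from B9 to C7, and B9 bonds to C2.

The step drawn here, read from left to right, is a hydroboration of an alkyne by a free monomeric borane, boron and hydrogen adding to one side over four centres.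

How high does the saddle point stand above the two molecules? How far does that height depend on the kind of energy, on the level of theory and on the medium?

For the answer, energies are given in electronic energy at ωB97M-V/def2-TZVP//B3LYP-D3(BJ)/def2-SVP in the gas phase and a barrier is counted from the separated molecules, unless something else is named. On that footing the saddle point has a barrier of 32.4 kcal/mol at ωB97M-V/def2-TZVP//B3LYP-D3(BJ)/def2-SVP in the gas phase, in electronic energy, above the separated molecules.

The kinds of energy come next. With zero-point energy included, the saddle point has a barrier of 32.5 kcal/mol at ωB97M-V/def2-TZVP//B3LYP-D3(BJ)/def2-SVP in the gas phase, in electronic energy with zero-point energy, above the separated molecules.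

The enthalpy of activation is the difference in enthalpy between the saddle point and the separated reactants, with zero-point and thermal energy included. The calculation places it as a barrier of 31.9 kcal/mol at ωB97M-V/def2-TZVP//B3LYP-D3(BJ)/def2-SVP in the gas phase, in enthalpy, above the separated molecules.

Free energy is the next kind, and it brings a barrier of 45.2 kcal/mol at ωB97M-V/def2-TZVP//B3LYP-D3(BJ)/def2-SVP in the gas phase, in free energy (harmonic, 1 atm), above the separated molecules. The treatment of the low modes is a further choice, and here the saddle point has a barrier of 45.8 kcal/mol at ωB97M-V/def2-TZVP//B3LYP-D3(BJ)/def2-SVP in the gas phase, in free energy (low modes after Grimme, 1 atm), above the separated molecules. The standard state is another choice, which brings a barrier of 43.3 kcal/mol at ωB97M-V/def2-TZVP//B3LYP-D3(BJ)/def2-SVP in the gas phase, in free energy (harmonic, 1 M), above the separated molecules. Both choices at once bring a barrier of 43.9 kcal/mol at ωB97M-V/def2-TZVP//B3LYP-D3(BJ)/def2-SVP in the gas phase, in free energy (low modes after Grimme, 1 M), above the separated molecules. Seen as a shift, the barrier, counted from the separated molecules, rises by 11.5 kcal/mol when free energy (low modes after Grimme, 1 M) takes the place of electronic energy at B3LYP-D3(BJ)/def2-SVP in the gas phase.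

The level of theory is the second question, and here one set of structures, the saddle point and the minima on both sides as optimised at B3LYP-D3(BJ)/def2-SVP, gives a barrier in electronic energy above the separated molecules in the gas phase of 30.4 kcal/mol at B3LYP-D3(BJ)/def2-SVP, 38.3 kcal/mol at B3LYP/6-31G(d), 32.5 kcal/mol at ωB97X-D/6-311+G(d,p), 28.8 kcal/mol at ωB97X-D/def2-SVP and 32.4 kcal/mol at ωB97M-V/def2-TZVP. Taking the levels one at a time, with B3LYP-D3(BJ)/def2-SVP as the reference, B3LYP/6-31G(d)//B3LYP-D3(BJ)/def2-SVP gives a barrier, counted from the separated molecules, that is 7.9 kcal/mol higher, in electronic energy in the gas phase. Next, with B3LYP-D3(BJ)/def2-SVP as the reference, ωB97X-D/6-311+G(d,p)//B3LYP-D3(BJ)/def2-SVP gives a barrier, counted from the separated molecules, that is 2.1 kcal/mol higher, in electronic energy in the gas phase. Then, with B3LYP-D3(BJ)/def2-SVP as the reference, ωB97X-D/def2-SVP//B3LYP-D3(BJ)/def2-SVP gives a barrier, counted from the separated molecules, that is 1.6 kcal/mol lower, in electronic energy in the gas phase.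

The medium is the last question, with two solvents and two continuum models for each. For the one solvent, at B3LYP-D3(BJ)/def2-SVP, in electronic energy, a conductor-like polarizable continuum model of acetonitrile in place of the gas phase moves the barrier, counted from the separated molecules, by 0.3 kcal/mol: the two values count as about the same. With its second model, at B3LYP-D3(BJ)/def2-SVP, in electronic energy, the SMD (solvation model based on density) continuum model of acetonitrile in place of the gas phase moves the barrier, counted from the separated molecules, by 0.1 kcal/mol: the two values count as about the same. For the other solvent, at B3LYP-D3(BJ)/def2-SVP, in electronic energy, a conductor-like polarizable continuum model of toluene in place of the gas phase moves the barrier, counted from the separated molecules, by 0.1 kcal/mol: the two values count as about the same. With its second model, at B3LYP-D3(BJ)/def2-SVP, in electronic energy, the SMD (solvation model based on density) continuum model of toluene in place of the gas phase moves the barrier, counted from the separated molecules, by 0.0 kcal/mol: the two values count as about the same.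

Where does the step lead? The step shows a reaction energy of -44.4 kcal/mol at B3LYP-D3(BJ)/def2-SVP in the gas phase, in electronic energy, between the minima at the two ends of the path. The path has a reaction energy of -43.1 kcal/mol at ωB97M-V/def2-TZVP//B3LYP-D3(BJ)/def2-SVP in the gas phase, in electronic energy, between the minima at the two ends of the path.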